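Let us take this case the way a forecaster had to take it. What could the forecaster see? Only the two drawn molecules, the product, and the list of bonds that change. What was hidden? Every number of the calculation. Here is the whole reaction as drawn: `Fc1ccccc1[C:8]#[N+:7][O-:2].C[C:3](F)=[CH2:5]>>C[C@@:3]1(F)[O:2][N:7]=[C:8](c2ccccc2F)[CH2:5]1`. To fix the names, partner A is `[O-:2][N+:7]#[C:8]c1ccccc1F`, which bears O2, N7 and C8, and partner B is `[CH2:5]=[C:3](C)F`, which bears C3 and C5.

Read the drawing with me. O2, N7 and C8 stand in a row in partner A, with a formal negative charge on O2 and a formal positive charge on N7, and C8 carries the fluorophenyl ring. In partner B, C3 bears a methyl group and a fluorine, while C5 is a plain methylene end. Two new bonds are needed. C8-C5 forms, and O2-C3 forms, so a ring closes. The ring of the product has five members and keeps a double bond between N7 and C8. C5-C3 drops to a single bond.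

Now the reasoning from the structures alone. The forecaster reasoned that nothing is cut outright and only pi bonds are used up. It reasoned that the step should therefore release energy, and that the transition state would then lie on the reactant side. The forecaster mistook C8 for the nucleophilic end of partner A, which in a nitrile oxide is the oxygen, and expected C8 to go to the open end C5. In the forecaster's view O2 would pair with C3, whose substituents could steady some positive character there. From this the forecaster expected the carbon-carbon contact to be the tighter of the two at the saddle point and the carbon-oxygen contact to be the more stretched. For the height of the climb, the forecaster argued that the aryl ring would spread the charge of partner A and push the barrier up somewhat. It thought that a terminal alkene should still be a decent partner. With both new bonds expected to be long, the forecaster judged that the transition state would be early.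

So much for the reasoning; what does the optimised saddle point look like? Its reacting atoms form a ring of five atoms. Take the carbon-carbon contact to begin with: the calculation finds C8-C5 at 2.22 Å at the transition state. On that distance, the forecast of 2.18 Å for C8-C5 was 0.04 Å too short, which counts as a hit. And the carbon-oxygen contact? The same structure has O2-C3 at 2.38 Å. The forecast of 2.42 Å for O2-C3 was 0.04 Å too long, which counts as a hit. For scale, once the ring has closed you find C8-C5 at 1.51 Å at the product end of the path and O2-C3 at 1.41 Å.

How far have the bonds come in electronic terms? A word on the measure is due here: by bond order is meant the Wiberg bond order in the IAO basis, by charge the IAO charge, at B3LYP-D3(BJ)/def2-SVP. By that measure C8-C5 has made 30% of its change in bond order at the transition state, and O2-C3 has made 19% of its change in bond order. Put into one figure, the two forming bonds have made 24% of their change in bond order on average. As to where the saddle point lies on the path, the blind forecast that the transition state would be early holds: the saddle point is early.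

Now you need energies, and with them a convention: energies are given in electronic energy at ωB97M-V/def2-TZVP//B3LYP-D3(BJ)/def2-SVP in the gas phase, unless something else is named, and a barrier is counted from the separated molecules. What does it cost to bring the two partners into the shape of the saddle point? In the computed split, the 18.6 kcal/mol of electronic energy to distort partner A, the 5.1 kcal/mol of electronic energy to distort partner B and the electronic interaction energy of -13.5 kcal/mol between them add up to the barrier of 10.2 kcal/mol in electronic energy above the separated molecules at B3LYP-D3(BJ)/def2-SVP in the gas phase. That split belongs to the level of the geometry. How high is the climb at the level that was asked about? The answer is a barrier of 15.0 kcal/mol in electronic energy above the separated molecules at ωB97M-V/def2-TZVP//B3LYP-D3(BJ)/def2-SVP in the gas phase. Set against this number, the blind forecast of 13.0 kcal/mol for the barrier in electronic energy above the separated molecules at ωB97M-V/def2-TZVP//B3LYP-D3(BJ)/def2-SVP in the gas phase was 2.0 kcal/mol too low, which counts as a hit.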